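`[H]/N=[C:1](\[NH-:2])[N@+:8](C)(N)[CH:9]=C`

The ring of four atoms in which the bonds change at the saddle point runs through C1, N2, C9 and N8, in the reaction `[H]/N=[C:1](\[NH-:2])[N@+:8](C)(N)[CH:9]=C>>[H]/N=[C:1](\[NH:2][CH:9]=C)[N:8](C)N`. The steps of one class all share one pattern of changing bonds between the same elements; in this step a carbon-nitrogen bond forms and a carbon-nitrogen bond breaks; the members are steps that start from one molecule, taken from two public data sets and computed anew. The sorting looks at the changing bonds and at which of them share an atom, at nothing beyond in the molecule; the members hold up to 9 non-hydrogen atoms. The reactant is a neutral molecule with two opposite formal charges, both on nitrogen atoms bonded to C1. C1 has three nitrogen neighbours: an imino nitrogen joined by a double bond, and N2 and N8 joined by single bonds. N2 carries the negative charge and one hydrogen. N8 carries the positive charge and four substituents: C1, a methyl group, an amino group and C9. C9 is the inner carbon of a vinyl group, with one hydrogen and a double bond to a methylene end. N2 and C9 stand three bonds apart in the reactant, linked through C1 and N8. N2-C9 forms and N8-C9 breaks. In the product the vinyl group stands on N2, which now bears C1, C9 and one hydrogen and has no charge. N8 has no charge either and now bears three substituents: C1, the methyl group and the amino group. In this class one molecule passes through the saddle point; its barriers here are measured from the minimum at the reactant end of the path, at B3LYP-D3(BJ)/def2-SVP, gas phase, on that level's own geometries and harmonic frequencies. The zero-point energy is the vibrational energy left at absolute zero; the saddle point's share less the starting point's is added to the electronic barrier. In electronic energy the barrier is 27.6 kcal/mol, with zero-point energy 26.6 kcal/mol: this step's correction comes to -1.0 kcal/mol. 49 of this class's steps give a median correction of -2.2 kcal/mol; their middle four fifths span -3.1 kcal/mol to -1.4 kcal/mol; the step told here lies over that range. For a further step of the class: its electronic barrier less 2.2 kcal/mol, margin 0.9 kcal/mol: enough in at least four of five counted steps. The rule's answer for this step is 25.4 kcal/mol, the calculated barrier 26.6 kcal/mol; they part by 1.2 kcal/mol: outside the margin.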